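The step as drawn is `N#C[C:3]#[N+:6][N-:1]c1ccccc1.FC(F)(F)[N:9]=[CH2:5]>>N#C[C:3]1=[N:6][N:1](c2ccccc2)[CH2:5][N:9]1C(F)(F)F`.

As drawn, from left to right, this step is a 1,3-dipolar cycloaddition of a nitrile imine to an imine.

Which groups stand on the reacting atoms? In the nitrile imine `N#C[C:3]#[N+:6][N-:1]c1ccccc1`, a cyano group stands on C3 and a phenyl group on N1. In the imine `[CH2:5]=[N:9]C(F)(F)F`, a trifluoromethyl group stands on N9, and C5 is a methylene end with two hydrogens.

Where do the formal charges lie? The nitrile imine carries a positive charge on N6 and a negative charge on N1. The imine is drawn with none.

What stands on the product side? One molecule, `N#C[C:3]1=[N:6][N:1](c2ccccc2)[CH2:5][N:9]1C(F)(F)F`, holds every atom of the two reactants. It contains a ring of five atoms, C3, N6, N1, C5 and N9, and it is drawn with no formal charges.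

Which end meets which? The carbon end of the nitrile imine meets the nitrogen of the imine, and the nitrogen end bearing the phenyl group meets the methylene end. Two bonds form: C3-N9 and N1-C5.

Which bonds are gone? As drawn, no atom parts from another. The triple bond C3-N6 of the left side stands as a double bond in the ring, and N9-C5 drops to a single bond.

The level is B3LYP-D3(BJ)/def2-SVP in the gas phase, for geometries and harmonic frequencies too; for both reaction energies the reactant side's energy is taken off the product side's: a difference between the separate, relaxed molecules of the two sides; in this class two molecules become one. This step has an electronic reaction energy of -57.9 kcal/mol; with zero-point energy it stands at -53.7 kcal/mol: a correction of +4.2 kcal/mol. Every vibration keeps some energy even at absolute zero, its zero-point energy; two molecules end as one, so free motion has turned into further vibrations, and the product side holds more zero-point energy. Over all 22,029 computed steps in which two molecules become one, whatever their class, none larger than 28 non-hydrogen atoms, the correction has a median of +4.5 kcal/mol, and four in five lie between +3.4 kcal/mol and +5.6 kcal/mol; for a similar step of a class not counted here: add 4.5 kcal/mol to its electronic reaction energy; margin 1.1 kcal/mol. That count is mostly of cycloadditions, though, and a whole class of any kind can lie outside its margin. Counting this class alone, 49 steps give a median correction of +5.3 kcal/mol, four in five between +4.6 kcal/mol and +6.3 kcal/mol; this step's own correction lies under that range. To estimate the reaction energy with zero-point energy of a further step of this class, add 5.3 kcal/mol to its electronic reaction energy and allow 1.0 kcal/mol, as far as that range reaches from the median; both margins are on the correction between the two kinds of energy, neither on the level's own error. The coarser rule, worked on this step, gives -53.4 kcal/mol where the calculation has -53.7 kcal/mol: 0.3 kcal/mol apart, inside the coarser rule's margin of 1.1 kcal/mol. With the class known, -57.9 kcal/mol plus 5.3 kcal/mol comes to -52.6 kcal/mol, which leaves 1.1 kcal/mol to the computed -53.7 kcal/mol, outside the class's margin of 1.0 kcal/mol; the nearer estimate is the coarser one.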